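Bonds to make and break in `N[C:4]1=[C:8](O)[CH:2]=[C:9]1[C:1]#[CH:7]>>N[C:4]1=[C:8](O)[CH:2]=[C:9]=[C:1]=[CH:7]1`: C4-C7 has to form and C4-C9 has to break. A class means here the same pattern of bonds that form, break or change their order, between the same elements; its members are steps of two public data sets, computed anew.

Note to self on the reactant. It is a four-membered ring of carbon atoms, C4, C8, C2 and C9, drawn with one double bond between C4 and C8 and another between C2 and C9. The two remaining ring bonds, C4-C9 and C8-C2, are drawn single. C4 bears the amino group and C8 the hydroxyl group. C2 carries one hydrogen. C9 carries the ethynyl side chain: C1 is the carbon attached to the ring, C7 is the terminal carbon with its hydrogen, and a triple bond joins the two. Along the drawn path C4-C9, C9-C1, C7-C1, the atoms C4 and C7 are three bonds apart.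

This is an isomerisation with one reactant and one product, and every hydrogen stays on its atom. C4 is the atom that changes partner: it gives up C9 and takes C7. On the way to the product, C9-C1 rises to a double bond and C7-C1 goes from a triple to a double bond.

What is new in the product is a six-membered ring of C4, C8, C2, C9, C1 and C7, with the former side chain now built into it. The ring holds three consecutive double bonds running from C2 through C9 and C1 to C7. C9 and C1 now bear ring neighbours alone, and C7 bears C4, C1 and its hydrogen.

Electronic energies in the gas phase, barriers from the minimum at the reactant end of the path; both levels on geometries from B3LYP-D3(BJ)/def2-SVP. This step's barrier reads 56.9 kcal/mol at M06-2X/def2-TZVP and 56.9 kcal/mol at ωB97M-V/def2-TZVP, a move by 0.0 kcal/mol. In its class, 32 steps computed alike, the same change comes to +1.2 kcal/mol in the median and to between -1.4 kcal/mol and +1.7 kcal/mol in eight of ten: this step lies inside that span. Add the class's median to a barrier at M06-2X/def2-TZVP: in eight of ten or more of these steps the sum lay within 2.6 kcal/mol of the barrier at ωB97M-V/def2-TZVP; on a next step of the class allow for as much. For this step the sum is 58.1 kcal/mol and the barrier at ωB97M-V/def2-TZVP 56.9 kcal/mol: 1.2 kcal/mol apart, within the allowance; with nothing added the two barriers lie 0.0 kcal/mol apart; this step is one of the 32 steps counted.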